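How high is the barrier for this palladium step? Turn to the drawing: `[Pd:4](<-[P:5](C)(c1ccccc1)C)([Cl:6])[C@H:3](C(=O)OC)[CH2:1]c1nc2c(c(NC(CC)CC)n1)ncn2[C@@H]1[C@H]2C[C@H]2[C@H]([C@H]1O)O>>[PdH:4]<-1([Cl:6])(<-[P:5](C)(C)c2ccccc2)<-[CH:3](C(=O)OC)=[CH:1]1c1nc2c(c(n1)NC(CC)CC)ncn2[C@H]1[C@H](O)[C@@H]([C@H]2[C@@H]1C2)O`

The step is the loss of a beta hydrogen from a palladium alkyl to the metal. Arrows mark ligand atoms that lend electrons to the metal, and arrows from neighbouring carbons stand together for one side-on hold. A neural network potential named OrbMol v2 produced the structures and energies. What sits on the metal? In the starting complex Pd4 holds dimethylphenylphosphine and chloride. C3 carries a methyl ester, and C1 carries a purine ring. At the start H1 and C1 are held by Pd4 in an agostic contact, which the drawing leaves out. By the drawing, Pd4-H1 forms, and C1-H1 breaks; C1 joins Pd4 as part of the bound alkene. The bound alkene ends with its two groups on opposite sides of the double bond. On Pd4, C3 lies opposite P5 at the start and the former H1 opposite Cl6 at the end, and no rearranged form was examined.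

The forecaster saw the drawing, the type of step and a note on the start, and no number. It reasoned that the start already stood far along the path, with H1 and C1 both touching Pd4, that no vacant site had to open and no chain had to rotate, and that the barrier had to be small, with only a stretch of C1-H1 needed while Pd4 tightened onto H1. It saw C3 opposite P5 as two strong donors facing each other, a mild destabilisation of the start that eased as the hard alkyl donor became a softer side-on alkene, while H1 ended comfortably opposite chloride, a weak donor across the metal. It judged that the ester and the electron-poor purine made the emerging alkene a good acceptor of back-donation, stabilised that alkene and made H1 more acidic. Against this it weighed the loss of a strong carbon-hydrogen bond and the swap of a metal-carbon sigma bond for a weaker side-on hold, and it still placed the hydride alkene product slightly uphill. It dismissed the remote sugar-like ring and the amine side chain as minor, and it saw the gas phase as favouring neither side. It committed to a fairly late, product-like saddle, with the bond from Pd4 to H1 almost complete and C1-H1 strongly stretched.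

Now look at what the calculation found. OrbMol v2 imitates ωB97M-V/def2-TZVPD; a small network taught at this level on like steps corrected the electronic energies. In the first minimum Pd4-C1 is 2.26 Å, at the transition state 2.24 Å. Counting starts at the starting minimum, in gas-phase electronic energy. The step takes a climb of 2.0 kcal/mol to the saddle point. The barrier belongs to one starting conformer. The guess of 5.0 kcal/mol for the barrier lay 3.0 kcal/mol too high. The second minimum sits 1.9 kcal/mol below the first. On end minus start the forecaster said 2.5 kcal/mol, which is 4.4 kcal/mol too high. One barrier of the step, forward or back, lies near the method's error. Zero-point energy is left out of the electronic energies, while a hydrogen moves in this step.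

Where does H1 sit at the transition state? In the first minimum C1-H1 is 1.24 Å, at the saddle point 1.65 Å. For C1-H1 at the saddle point the forecast stood at 1.48 Å, 0.17 Å too short. Pd4-H1 goes from 1.56 Å in the transition structure to 1.54 Å in the second minimum. The forecast of 1.61 Å for Pd4-H1 at the saddle point was 0.05 Å too long. Pd4-C3 runs from 2.05 Å in the first minimum to 2.14 Å at the saddle and to 2.28 Å in the second minimum. At the saddle point C3-C1 measures 1.40 Å; it is 1.47 Å in the first minimum and 1.36 Å in the second minimum. Pd4-P5 is 2.33 Å in the first minimum, 2.28 Å at the saddle point and 2.23 Å in the second minimum. Pd4-Cl6 is 2.32 Å in the first minimum, 2.36 Å at the saddle and 2.40 Å in the second minimum.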